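Notes on this step, starting with the groups on the reacting atoms, straight from the drawing: `N#C[C:2]1=[C:4](C#N)[C@@:8]2(c3ccccn3)[CH:9]=[CH:3][C@@H:5]1[CH2:1][CH2:10]2>>N#C[c:2]1[c:4](C#N)[c:8](-c2ccccn2)[cH:9][cH:3][cH:5]1.[CH2:1]=[CH2:10]`

C8 is a bridgehead and carries a pyridyl group, attached through the ring carbon next to the ring nitrogen. C5, the other bridgehead, carries a hydrogen. C2 and C4 each carry a cyano group, and these two carbons share a double bond. C4 is bonded to C8 and C2 to C5, so this dicyano alkene spans the two bridgeheads. The second bridge is the alkene C9 and C3, with one hydrogen on each carbon: C9 sits on C8, C3 on C5. The third bridge is the pair of methylene carbons, C10 on C8 and C1 on C5. Three two-carbon bridges between two bridgeheads make a bicyclic skeleton of eight carbons, and any two of the bridges, with the bridgeheads, close a six-membered ring.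

Now the right side of the arrow. Ethene holds C1 and C10. The other product has a six-membered carbon ring holding C2, C4, C8, C9, C3 and C5, with the two cyano groups on neighbouring carbons and the pyridyl group next to one of them. So C8-C10 breaks and C5-C1 breaks, and C1-C10 rises to a double bond. Read this way, the step is a retro-Diels-Alder reaction. In the ring that stays, C8-C4, C8-C9, C2-C5 and C5-C3 gain double-bond character. C8 and C5 stop being bridgeheads. How high is the barrier to losing ethene?

No structure was relaxed in a solvent: each number there rests on single points at the gas-phase geometries and is set against the gas phase; energies are electronic, at B3LYP-D3(BJ)/def2-SVP, the barrier counted from the minimum at the reactant end of the path; 0.5 kcal/mol or less counts as about the same.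

The calculation gives the loss of ethene a barrier of 27.4 kcal/mol in the gas phase.

In the conductor-like model acetonitrile lowers the barrier by 0.7 kcal/mol and toluene lowers it by 0.4 kcal/mol: the second counts as about the same as in the gas phase.

The cyano groups stay on C2 and C4 on both sides of the arrow.

In SMD acetonitrile lowers the barrier by 0.1 kcal/mol and toluene raises it by 0.3 kcal/mol: both count as about the same as in the gas phase.

The pyridyl group stays bonded to C8 on both sides of the arrow.

The two continuum models part most for toluene: SMD gives a barrier 0.7 kcal/mol higher than the conductor-like model.

The charges are IAO charges.

The labelled atoms, as drawn, are the bridgeheads C5 and C8, the cyano-bearing carbons C2 and C4, the alkene carbons C3 and C9 and the methylene carbons C1 and C10: C8-C10 and C5-C1 break, C1-C10 rises to a double bond, C8-C4, C8-C9, C2-C5 and C5-C3 gain double-bond character, and C4-C2 and C3-C9 go from drawn double bonds to bonds of the six-membered carbon ring of the product.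

At the transition state the labelled atoms bear about as much charge, signs aside, as at the reactant end of the path.

Take 100 steps computed alike whose labelled atoms bear about as much charge, signs aside, at the transition state: acetonitrile in the conductor-like model lowers the barrier in 46 of them, leaves it about the same in 36 and raises it in 18; this step is among the 46 with the lower barrier; in SMD acetonitrile leaves this step's barrier about the same. This step's gas-phase barrier is better taken from ωB97M-V/def2-TZVP, which on the same geometries gives 34.4 kcal/mol.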